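How high a barrier stands between the isopropyl radical and the methylene group of this substrate? A sceptic begins with what is drawn, and the step in question is `COC(=O)c1cn([C@@H]2C(C)=C([C@@H](C)CCCOC(C)=O)[C@@H](OC(C)=O)[C@H]3[C@@H]2OC(=O)[C:1]3=[CH2:4])nn1.C[CH:8]C>>COC(=O)c1cn([C@@H]2C(C)=C([C@@H](C)CCCOC(C)=O)[C@@H](OC(C)=O)[C@H]3[C@@H]2OC(=O)[C:1]3[CH2:4][CH:8](C)C)nn1`

The drawing shows an attack of a carbon radical on the methylene end of an alkene that bears a carbonyl group.

What do the structures settle before any calculation? One bond forms, C4-C8, joining the radical carbon C8 to the methylene carbon C4. C4-C1 becomes a single bond, and the product carries its radical centre on C1. C4 bears two hydrogens, and C8 bears one hydrogen and two methyl groups. C1 is a ring atom, bonded to the carbonyl carbon of the ring ester and to a ring carbon that the two rings share. The ring with the ester has five atoms.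

That leaves open questions. How far apart are C4 and C8 at the transition state? Has the double bond visibly stretched there? For the new bond the computation shows a C4-C8 distance of 2.40 Å in the transition state, beside C4-C1 of length 1.34 Å at the saddle.

A length means little without its neighbours, so what do the structures on either side show? On C4-C1 they carry a C4-C1 distance of 1.32 Å in the path's first minimum and a C4-C1 distance of 1.47 Å at the product end of the path. The new bond in the product stands at a C4-C8 distance of 1.54 Å at the product end.

Now the opening question, which needs an energy. As a convention, gas-phase electronic energy is meant, counted from the complex of both partners. Both geometries and energies rest on OrbMol v2, a neural network potential. For this addition the computation returns a 1.3 kcal/mol barrier. One conformer and arrangement of the partners was followed, and a lower one is not ruled out.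

And where does the step finish? The answer is a reaction energy of -33.4 kcal/mol between the path's two minima. The potential imitates ωB97M-V/def2-TZVPD.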